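`c1ccc(OC[CH2:1][N+:6]#[C-:3])cc1>>c1ccc(OC[CH2:1][C:3]#[N:6])cc1`

`C1CCC(C[CH2:1][N+:6]#[C-:3])C1>>C1CCC(C[CH2:1][C:3]#[N:6])C1`

Each of the two reactions drawn here, read from left to right, is a rearrangement of an isocyanide to a nitrile.

The reacting unit is the same in the phenoxy member and the cyclopentyl member: a methylene carbon, C1, carries an isocyanide group through its nitrogen, N6, and the terminal carbon of that group is C3. As drawn, N6 has a formal positive charge, C3 has a formal negative charge, and a triple bond joins the two atoms. In both reactions C1-C3 forms and C1-N6 breaks, so the attachment of C1 changes from nitrogen to carbon while N6 and C3 stay bonded to each other. C1 is also bonded to a second methylene carbon, which carries no label and takes no part in the bond changes. The one group that differs stands on this second methylene, next to C1 and so one carbon away from the reacting atoms. In the phenoxy member it is an oxygen bearing a phenyl ring; in the cyclopentyl member it is a saturated five-membered carbon ring attached through one ring carbon. The products are nitriles: C3 is now the chain carbon of a cyano group, N6 is its terminal atom, and neither atom bears a formal charge.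

Two barriers that lie 1.0 kcal/mol or less apart count as too close to call; the geometries come from B3LYP-D3(BJ)/def2-SVP for both levels; electronic energy and the gas phase apply to every barrier here; the two barriers have the same kind of zero: the reactant at its lowest located minimum.

The phenoxy member comes to a barrier of 44.8 kcal/mol at B3LYP/def2-SVP, the cyclopentyl member to one of 43.3 kcal/mol, a gap of 1.5 kcal/mol with the cyclopentyl member as the lower.

At B3LYP-D3(BJ)/def2-SVP, the phenoxy member has a barrier of 43.9 kcal/mol and the cyclopentyl member one of 43.1 kcal/mol: 0.8 kcal/mol apart, and so too close to call.

Set against B3LYP/def2-SVP, B3LYP-D3(BJ)/def2-SVP moves the phenoxy member's barrier by -0.9 kcal/mol and the cyclopentyl member's by -0.2 kcal/mol; the gap, the cyclopentyl member's barrier less the phenoxy member's, goes from -1.5 kcal/mol to -0.8 kcal/mol: a move of 0.7 kcal/mol.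

Over 134 counted pairs, made of 132 reactions of this class, 0.3 kcal/mol is the median size of a barrier's move and 0.1 kcal/mol that of a gap's; eight of ten gaps move by 0.3 kcal/mol or less; 13 of the pairs have a gap that is called at B3LYP/def2-SVP: at B3LYP-D3(BJ)/def2-SVP the order is kept in 11 of these, turned round in none and too close to call in 2; this pair is one of those counted.

Turning to a further pair of the class, what the gap is at B3LYP/def2-SVP serves as the estimate at B3LYP-D3(BJ)/def2-SVP, and eight of ten stay within 0.3 kcal/mol of that; against a gap's 0.1 kcal/mol, a barrier's own median move is 0.3 kcal/mol: twice as much or more; none of these numbers says how accurate either level is.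

For this pair the gap's move is 0.7 kcal/mol: beyond the 0.3 kcal/mol that covers eight cases of ten; the pair's order, called at B3LYP/def2-SVP, comes too close to call at B3LYP-D3(BJ)/def2-SVP.

How often such an estimate holds was counted on some computed cases of the class; for further cases it may hold less often.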